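An isopropyl group has to change carbons. That was the forecaster's first thought on seeing the two structures, and I start there too.

I read the drawings. The reactant is `CC(C)C(O)(O)CC(N)=O`. With labels it is `C[CH:6](C)[C:9](O)(C[C:2](N)=[O:5])[OH:8]`. C6 is the isopropyl carbon. It is bonded to C9, and C9 carries two hydroxyl groups. One methylene links C9 to C2. C2 is the amide carbon, with O5 as its carbonyl oxygen. H8 sits on O8, one of the two hydroxyl oxygens.

Now the product, `C[CH:6](C)[C:2](N)(C[C:9](O)=[O:8])[OH:5]`. C6 is bonded to C2. The former H8 is on O5. C9 has become the carbon of a carboxylic acid group. I write down the bookkeeping. C9-C6 breaks. C6-C2 forms. O8-H8 breaks. O5-H8 forms. C9-O8 rises to a double bond. C2-O5 drops to a single bond. The reacting atoms C6, C9, O8, H8, O5 and C2 close a ring of six at the saddle point.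

What did the forecaster make of this? The forecaster reasoned that a diol carbon turning into an acid carbon is paid for by an amide carbon turning into a hemiaminal carbon. It expected an energy balance near zero. On that ground it expected a transition state biased toward neither end, and it guessed central. The forecaster pictured C6 shared between C9 and C2 across a ring of four carbons, fused to the larger ring that passes H8 along. It thought that both partial carbon-carbon bonds would have to be long, and that C6-C2 would be stretched well beyond a normal single bond. The forecaster judged that the proton would sit roughly midway between its two oxygens. It expected the hydroxyl groups and the amino group to give some help with the developing charges. Even so, the forecaster thought that a shift of an alkyl group across four centres would be very costly.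

Now I go through the calculation, item by item. I begin with geometry. I take the new carbon-carbon bond. The optimised saddle point has C6-C2 measuring 2.48 Å at the transition state. For this distance, the forecast of 2.20 Å for C6-C2 is 0.28 Å shorter than the calculated value. As a reference I note C6-C2 measuring 1.57 Å at the product end of the path. The old carbon-carbon bond comes next. I find C9-C6 measuring 1.56 Å at the reactant end of the path and C9-C6 measuring 2.27 Å at the transition state.

Then the proton. On the side it leaves, I see O8-H8 measuring 0.98 Å at the reactant end of the path and O8-H8 measuring 1.44 Å at the transition state. On the side it arrives, the saddle point shows O5-H8 measuring 1.06 Å. The forecast of 1.15 Å for O5-H8 is 0.09 Å longer than the calculated value and counts as a hit. Still, the proton has moved further toward O5 than the forecaster's guess of roughly midway.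

How high is the climb? I need a convention: what follows is electronic energy at ωB97M-V/def2-TZVP on geometries from B3LYP-D3(BJ)/def2-SVP in the gas phase wherever nothing else is named, with each barrier counted from the minimum at the reactant end of the path. The shift of C6 costs a barrier of 70.8 kcal/mol in electronic energy above the minimum at the reactant end of the path at ωB97M-V/def2-TZVP//B3LYP-D3(BJ)/def2-SVP in the gas phase. On the height, the blind forecast of 62.0 kcal/mol for the barrier in electronic energy above the minimum at the reactant end of the path at ωB97M-V/def2-TZVP//B3LYP-D3(BJ)/def2-SVP in the gas phase lies 8.8 kcal/mol under the calculated value. The two ends of the path are separated by a reaction energy of 3.4 kcal/mol in electronic energy between the minima at the two ends of the path at ωB97M-V/def2-TZVP//B3LYP-D3(BJ)/def2-SVP in the gas phase. At this level and between these minima, the step is somewhat more uphill than the forecaster expected.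

How far has each bond come at the top? One more convention: charges are IAO charges and bond orders are Wiberg bond orders in the IAO basis, at B3LYP-D3(BJ)/def2-SVP. I take the proton pair. O8-H8 stands at 72% of its change in bond order at the transition state, and O5-H8 stands at 70% of its change in bond order. Now the carbon pair. C9-C6 stands at 66% of its change in bond order, while C6-C2 stands at 25% of its change in bond order. I check the sequence as well. Along the path O8-H8 changes before C6-C2, and the path has a single stage. Over all four, the four forming and breaking bonds have made 58% of their change in bond order on average at the transition state. That leaves the place of the saddle point on the path: the blind forecast that the transition state would be central holds: this is a central transition state.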